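Look at the groups around the reacting atoms in this reaction: `C/[C:1](=[CH:4]/[CH:7]=[N:9]/C1CC1)[O:8][SiH:5](C)C>>C[C:1](/[CH:4]=[CH:7]\[N:9](C1CC1)[SiH:5](C)C)=[O:8]`. The step drawn here, read from left to right, is a 1,5-shift of a silyl group from oxygen to nitrogen. What sits on the silicon, then? Si5 bears one hydrogen and two methyl groups, and in the reactant it is bonded to O8. And what lies next to that oxygen? O8 stands on C1, which also carries a methyl group and is double-bonded to C4. C4 and C7 each bear one hydrogen, and a single bond joins them. At the far end of the chain, N9 bears a cyclopropyl group and is double-bonded to C7. Which bonds change, and between which atoms? N9-Si5 forms and O8-Si5 breaks. C1-O8 rises to a double bond, which makes C1 a ketone carbon, and C4-C1 drops to a single bond. C7-C4 rises to a double bond, and N9-C7 drops to a single bond. What does the nitrogen bear in the product? N9 now holds the silyl group, the cyclopropyl group and C7, each through a single bond. Geometries from B3LYP-D3(BJ)/def2-SVP; on them electronic energies in the gas phase, barriers from the reactant at its lowest located minimum. From M06-2X/def2-TZVP to ωB97M-V/def2-TZVP this step's barrier goes from 6.7 kcal/mol to 4.9 kcal/mol: by -1.8 kcal/mol. That move has a median of -1.2 kcal/mol in its class (64 steps computed alike) and runs from -1.8 kcal/mol to -0.7 kcal/mol in eight of ten: this step lies at the lower edge of that span. A next step of this class computed alike: its barrier at M06-2X/def2-TZVP plus the class's median, give or take 0.6 kcal/mol, is what to expect at ωB97M-V/def2-TZVP: it held in eight of ten or more of these steps. With nothing added this step's barriers at M06-2X/def2-TZVP and at ωB97M-V/def2-TZVP lie 1.8 kcal/mol apart; with the median added the sum reads 5.5 kcal/mol and misses by 0.6 kcal/mol: within the allowance. The 64 steps counted include this step.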